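The question asks how far the barrier for passing two hydrogens from `CC(=O)[CH:2](N)[OH:7]` to `C[C:5]#[N:1]` differs from level to level.

In `CC(=O)[CH:2](N)[OH:7]`, C2 carries an amino group, an acetyl group, the hydrogen H2 and the oxygen O7, and O7 bears the hydrogen H7. In `C[C:5]#[N:1]`, C5 carries a methyl group and is joined to N1 by a triple bond. The products are drawn as `[H]/[N:1]=[CH:5]/C` and `CC(=O)[C:2](N)=[O:7]`. Two bonds must form, C5-H2 and N1-H7, and two must break, C2-H2 and O7-H7. C2-O7 rises to a double bond, and C5-N1 is drawn as a double bond in the product. At the saddle point the reacting atoms form a ring of six atoms.

The saddle point and the minima on both sides were optimised at B3LYP-D3(BJ)/def2-SVP in the gas phase. Every other level is a single point on those structures. This leaves three questions open. What does each change of level do to the barrier? How high is the barrier at each level? What happens to the reaction energy?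

Barriers are counted from the separated molecules; unless something else is named they are given in electronic energy, in the gas phase, at B3LYP-D3(BJ)/def2-SVP. The dispersion term comes into the answer at the level of the geometries: at B3LYP-D3(BJ)/def2-SVP, in electronic energy, the D3(BJ) dispersion term lowers the barrier, counted from the separated molecules, by 4.5 kcal/mol. Two further levels remain, and the next of them brings this shift: going from B3LYP-D3(BJ)/def2-SVP to M06-2X/def2-TZVP//B3LYP-D3(BJ)/def2-SVP, in electronic energy in the gas phase, raises the barrier, counted from the separated molecules, by 11.6 kcal/mol. For the remaining level the answer has the same form: going from B3LYP-D3(BJ)/def2-SVP to ωB97M-V/def2-TZVP//B3LYP-D3(BJ)/def2-SVP, in electronic energy in the gas phase, raises the barrier, counted from the separated molecules, by 12.1 kcal/mol.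

How high, then, is the barrier itself? Keeping the structures of the saddle point and of the minima on both sides as B3LYP-D3(BJ)/def2-SVP gave them, the barrier in electronic energy above the separated molecules in the gas phase is 23.7 kcal/mol at B3LYP-D3(BJ)/def2-SVP, 28.2 kcal/mol at B3LYP/def2-SVP, 35.3 kcal/mol at M06-2X/def2-TZVP and 35.8 kcal/mol at ωB97M-V/def2-TZVP.

Now the reaction energies, with the levels in the same order. For the loss of both hydrogens from `CC(=O)C(N)O`, the calculation gives a -11.3 kcal/mol reaction energy in electronic energy between the separate, relaxed molecules of the two sides at B3LYP-D3(BJ)/def2-SVP in the gas phase. Beside it stands a -11.6 kcal/mol reaction energy in electronic energy between the separate, relaxed molecules of the two sides at B3LYP/def2-SVP//B3LYP-D3(BJ)/def2-SVP in the gas phase. The single points on the def2-TZVP basis open with a -4.2 kcal/mol reaction energy in electronic energy between the separate, relaxed molecules of the two sides at M06-2X/def2-TZVP//B3LYP-D3(BJ)/def2-SVP in the gas phase. The list closes with a -6.3 kcal/mol reaction energy in electronic energy between the separate, relaxed molecules of the two sides at ωB97M-V/def2-TZVP//B3LYP-D3(BJ)/def2-SVP in the gas phase.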